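Let us put the reaction on the board and name what has to change: `C[N:5]=[N+:3]=[N-:6].C/[CH:1]=[CH:8]\OC(F)(F)F>>C[N:5]1[N:3]=[N:6][C@H:8](OC(F)(F)F)[C@@H:1]1C`. Two new bonds form, N5-C1 and N6-C8. None of the bonds on the board breaks outright, but C1-C8 drops to a single bond and N5-N3 drops to a single bond too.

We read the atoms off the drawing. In the azide, N5 carries the methyl group, N3 is the central nitrogen and N6 is the terminal one. N3 bears a formal plus charge and N6 a formal minus charge, and the product as drawn bears neither. In the alkene, C1 carries a methyl group and C8 carries the oxygen of the trifluoromethoxy group. The three fluorines stay on their carbon, and that carbon stays on the oxygen. In the product, C1 is bonded to C8, N5, its methyl carbon and one hydrogen, and C8 is bonded to C1, N6, that oxygen and one hydrogen. The ring of the product has five atoms: N5, N3, N6, C8 and C1.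

As drawn, from left to right, this step is a 1,3-dipolar cycloaddition of an azide to an alkene.

Two conventions go on the board next. Unless something else is named, barriers are counted from the complex of the two partners and given in electronic energy, in the gas phase, at B3LYP-D3(BJ)/def2-SVP. Also, bond orders are Wiberg bond orders in the IAO basis.

Now we walk the path from the reactant end, with our eyes on N5 and C1 and on N6 and C8. In the calculation, 4% into the stretch of the path in which the bonds change, the electronic energy at B3LYP-D3(BJ)/def2-SVP in the gas phase stands at 12.7 kcal/mol above the complex of the two partners; N5-C1 is 2.52 Å long (bond order 0.06), N6-C8 is 2.56 Å long (0.06).

Where does the transition state lie? On the computed path, 42% of the stretch of the path in which the bonds change lies before the transition state.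

How high does it stand? The climb to that saddle point comes to a barrier of 22.8 kcal/mol in electronic energy above the complex of the two partners at B3LYP-D3(BJ)/def2-SVP in the gas phase. Right beside it we write a barrier of 26.8 kcal/mol in electronic energy above the complex of the two partners at ωB97M-V/def2-TZVP//B3LYP-D3(BJ)/def2-SVP in the gas phase.

Is this transition state early or late? Early or late is judged here by the bond orders: on average the two forming bonds have come 35% of their way at the transition state (early under 40%, late over 60%), which makes it early; the place on the way, in per cent of the stretch, is a second measure.

The path has a single stage.

Then we return to N5-C1 and N6-C8, the two bonds that close the ring. At our next stop on the computed path, 96% into the stretch of the path in which the bonds change, the electronic energy at B3LYP-D3(BJ)/def2-SVP in the gas phase stands at 11.1 kcal/mol below the complex of the two partners; N5-C1 is 1.62 Å long (bond order 0.88), N6-C8 is 1.58 Å long (0.92).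

From the point at 96% of that stretch the energy has 10.8 kcal/mol yet to fall to the minimum at the product end of the path. The calculation gives a -21.9 kcal/mol reaction energy in electronic energy between the minima at the two ends of the path at B3LYP-D3(BJ)/def2-SVP in the gas phase.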